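Which bonds change in this step, and how does its computed barrier stand within its class? Read from the structures, `FC(F)(F)c1ccc([C:2](=[O:1])[N-:8][N+:3]#[C:9]c2ccccc2)cc1>>FC(F)(F)c1ccc(-[c:2]2[o:1][c:9](-c3ccccc3)[n:3][n:8]2)cc1`, the carbonyl carbon C2 bears a phenyl ring with a trifluoromethyl group at its para position, and the carbon C9 at the other end of the chain bears an unsubstituted phenyl ring. As drawn, from left to right, this step is a ring closure of an N-acyl nitrile imine to a 1,3,4-oxadiazole.

The reactant is one neutral molecule, and its reacting part is an open chain of five atoms in the order O1, C2, N8, N3, C9. O1 is the carbonyl oxygen, double-bonded to C2. C2 is joined by a single bond to N8, which carries the formal negative charge. Its neighbour N3 carries the formal positive charge and is triple-bonded to C9. None of the five chain atoms bears a hydrogen. The two ends of the chain, O1 and C9, are not bonded to each other in the reactant.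

The ring closes between these two ends: C9-O1 forms, and it is the one new connection between atoms in the step. Written with localised bonds, the remaining changes run along the chain. C2-O1 drops to a single bond, N8-C2 rises to a double bond, and C9-N3 drops to a double bond. The bond between the two nitrogen atoms stays in place.

What is new in the product is a five-membered ring in which O1 stands between C2 and C9. C2 and C9 keep their aryl groups, and both formal charges are gone.

On geometries from B3LYP-D3(BJ)/def2-SVP throughout: electronic energies in the gas phase, with barriers from the reactant at its lowest located minimum. 8.6 kcal/mol at M06-2X/def2-TZVP, 5.4 kcal/mol at ωB97M-V/def2-TZVP: this step's barrier moves by -3.2 kcal/mol between the two. That move has a median of -3.3 kcal/mol in its class (49 steps computed alike) and runs from -3.6 kcal/mol to -3.2 kcal/mol in eight of ten: this step lies at the upper edge of that span. The barrier at M06-2X/def2-TZVP with the class's median added came within 0.3 kcal/mol of the barrier at ωB97M-V/def2-TZVP in eight of ten or more of these steps: allow for as much on a next step of the class. This step's own sum, 5.3 kcal/mol, misses its barrier at ωB97M-V/def2-TZVP by 0.1 kcal/mol: within the allowance; without the median added the miss is 3.2 kcal/mol; this step is itself among the 49 steps counted.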